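The forecaster could see the drawn structures, the list of bonds that change, and the name of the method. No energy, no length and no bond order of the calculation lay before it.

What do the structures say? The reactant `O=C1CC=C[CH2:5][NH:3]1` is a six-membered lactam ring. C5 is a saturated ring carbon that carries H5a and H5b and is bonded to N3. In the step `O=C1CC=C[CH2:5][NH:3]1>>[H][H].O=C1CC=C[C-:5]=[NH+:3]1` both hydrogens leave the one carbon. C5-H5a breaks, C5-H5b breaks, and H5a-H5b forms. The products are `[H][H]` and `O=C1CC=C[C-:5]=[NH+:3]1`, where C5 is drawn with a negative formal charge and N3 with a positive one.

How high would the barrier be? The forecaster reasoned that two bonds from carbon to hydrogen are given up for one bond between the hydrogens and a divalent carbon, so that the loss should be very costly. It reasoned that the lone pair on N3 could donate into the empty orbital on C5. The neighbouring ring double bond was expected to help as well. The forecaster thought that the carbonyl group of the lactam already claims part of that lone pair, so that the help from N3 should be weakened. On balance the barrier was expected to lie beyond ordinary thermal chemistry, yet under that of an unactivated alkane.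

Where on the path would the saddle point lie? The forecaster argued that a strongly endothermic step should have a late transition state. It pictured the carbene as almost complete there.

What lengths would go with that? The forecaster expected the two bonds from C5 to break unevenly. It assumed that H5a would be the hydrogen further gone from C5, with C5-H5a stretched well past its normal length. The H5a-H5b contact was expected to be already short, somewhat above its value in the free molecule.

Now the geometry. At the start the optimised structure has C5-H5a at 1.11 Å at the reactant end of the path and C5-H5b at 1.11 Å. The saddle point shows H5a-H5b at 0.96 Å at the transition state, which ends as H5a-H5b at 0.77 Å at the product end of the path. The blind forecast of 0.92 Å for H5a-H5b at the transition state came out 0.04 Å too short, which counts as a hit.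

The next question is the distance of H5a from its carbon. The calculation finds C5-H5a at 1.30 Å. On this bond, the forecast of 1.55 Å for C5-H5a came out 0.25 Å too long. For the two bonds side by side, C5-H5a at the transition state, 1.30 Å, is shorter than C5-H5b, 2.00 Å. The guess that H5a would be the hydrogen further gone from C5 does not hold.

How high is the climb? A word on conventions: what follows is electronic energy at B3LYP-D3(BJ)/def2-SVP in the gas phase wherever nothing else is named, with each barrier counted from the minimum at the reactant end of the path. The two ends of the path are separated by a 71.0 kcal/mol reaction energy in electronic energy between the minima at the two ends of the path at B3LYP-D3(BJ)/def2-SVP in the gas phase. The saddle point stands at a barrier of 80.3 kcal/mol in electronic energy above the minimum at the reactant end of the path at B3LYP-D3(BJ)/def2-SVP in the gas phase. As to that height, the blind forecast of 79.0 kcal/mol for the barrier in electronic energy above the minimum at the reactant end of the path at B3LYP-D3(BJ)/def2-SVP in the gas phase came out 1.3 kcal/mol too low, which counts as a hit.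

How far have the bonds come at the top? Here the bond orders are of Wiberg's kind, in the IAO basis and the charges are IAO charges. For the new bond, H5a-H5b has made 44% of its change in bond order at the transition state, and C5-H5a has made 44% of its change in bond order. For the remaining one, C5-H5b has made 64% of its change in bond order. The ring bond to nitrogen appears as C5-N3 with a bond order of 1.29. In the computed bond orders, on average the three forming and breaking bonds stand at 51% of their change in bond order. Concerning the place of the saddle point on the path, the blind forecast that the transition state would be late does not hold: the transition state is central. This step's barrier is better taken from ωB97M-V/def2-TZVP, which on the same geometries gives 87.5 kcal/mol.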